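The exam question is which bonds change in the step `COC(=O)c1ccc(-c2cn[c:2]([N:6]=[N+:7]=[N-:3])[n:9]c2)cc1>>COC(=O)c1ccc(-c2cn[c:2]3[n:6][n:7][n:3][n:9]3c2)cc1` and how high its barrier is.

C2 is a carbon of the pyrimidine ring, and it carries the azide group through N6. Both neighbours of C2 in that ring are nitrogen atoms, and one of them is N9. Within the azide chain, N7 is the central nitrogen with the formal positive charge, and N3 is the terminal nitrogen with the formal negative charge. The pyrimidine carbon opposite C2 carries a benzene ring, and the methyl ester group stands on that benzene ring at the carbon opposite the link. The benzene ring and the ester group appear unaltered on the product side.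

The chain runs from N9 through C2, N6 and N7 to N3, so a link between its two ends closes a ring of five atoms. The new bond is N9-N3, and no bond breaks. The product `COC(=O)c1ccc(-c2cn[c:2]3[n:6][n:7][n:3][n:9]3c2)cc1` accordingly has a five-membered ring of one carbon and four nitrogens, fused to the six-membered ring, and the two rings share C2 and N9. In the reactant `COC(=O)c1ccc(-c2cn[c:2]([N:6]=[N+:7]=[N-:3])[n:9]c2)cc1` N9 has two neighbours; in the product it has three, namely C2, N3 and a ring carbon. The product as drawn bears no formal charges. The height of the barrier to this closure is the remaining part of the question.

No structure was relaxed in a solvent: each number there rests on single points at the gas-phase geometries and is set against the gas phase; energies are electronic, at B3LYP-D3(BJ)/def2-SVP, the barrier counted from the minimum at the reactant end of the path; 0.5 kcal/mol or less counts as about the same. For the closure at N9, the calculation gives a barrier of 25.0 kcal/mol in the gas phase. Acetonitrile lowers the barrier by 2.1 kcal/mol in the conductor-like model and lowers it by 3.1 kcal/mol in SMD. Toluene lowers the barrier by 1.0 kcal/mol in the conductor-like model and lowers it by 1.7 kcal/mol in SMD. In the conductor-like model the barrier comes out 1.1 kcal/mol lower in acetonitrile than in toluene. By charge is meant the IAO charge. The labelled atoms are C2 and N9 of the pyrimidine ring and N6, N7 and N3 of the azide chain; at them N9-N3 forms, C2-N6 gains double-bond character and the computed bond order of N7-N3 goes down. Signs aside, the labelled atoms bear 0.38 e less charge at the transition state than at the reactant end of the path. Take 100 steps computed alike whose labelled atoms bear over 0.10 e less charge, signs aside, at the transition state: acetonitrile in the conductor-like model lowers the barrier in 31 of them, leaves it about the same in 36 and raises it in 33; this step is among the 31 with the lower barrier; in SMD acetonitrile lowers this step's barrier.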